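As drawn, the diene `C/[CH:3]=[CH:2]\[CH:1]=[CH2:5]` bears a methyl group on its terminus C3, and its other terminus C5 is a methylene end; the inner carbons C1 and C2 carry hydrogen alone. The imine `C/[N:7]=[CH:6]/C1CC1` bears a cyclopropyl group on C6 and a methyl group on N7. Each end of the imine can meet either end of the diene, and the fork begins with the question of which atoms pair up. The meta paths join C5 to C6 and C3 to N7, as in `C/[CH:3]=[CH:2]\[CH:1]=[CH2:5].C/[N:7]=[CH:6]/C1CC1>>C[C@H:3]1[CH:2]=[CH:1][CH2:5][C@H:6](C2CC2)[N:7]1C`. The ortho paths join C3 to C6 and C5 to N7, as in `C/[CH:3]=[CH:2]\[CH:1]=[CH2:5].C/[N:7]=[CH:6]/C1CC1>>C[C@H:3]1[CH:2]=[CH:1][CH2:5][N:7](C)[C@H:6]1C1CC1`. In every case two bonds form and a six-membered ring closes. C6-N7 drops to a single bond, C2-C3 drops to a single bond, C1-C5 drops to a single bond, and C1-C2 rises to a double bond. Each pairing comes in an endo and an exo form, and the products differ in relative configuration: the endo meta path ends in `C[C@H]1C=CC[C@H](C2CC2)N1C`, the exo meta path in `C[C@H]1C=CC[C@@H](C2CC2)N1C`, the exo ortho path in `C[C@H]1C=CCN(C)[C@H]1C1CC1` and the endo ortho path in `C[C@@H]1C=CCN(C)[C@H]1C1CC1`.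

The forecaster reasoned that C6 would be the more electrophilic end of the imine, and that the diene would donate chiefly from C5. The forecaster argued that this match would favour the meta paths. The forecaster expected the ortho paths to press the methyl group on C3 against the cyclopropyl group on C6. For endo and exo, the forecaster reasoned that the methyl group on C3 would run into the substituent of an endo imine, and that exo should lie below endo in each pair. The forecaster expected that the barriers would rise from the exo meta path through the endo meta path and the exo ortho path to the endo ortho path.

Unless the sentence names something else, read every energy as electronic energy at ωB97M-V/def2-TZVP on geometries from B3LYP-D3(BJ)/def2-SVP in the gas phase and every barrier as measured from the separated molecules. The blind forecast that the barriers would rise in the order the exo meta path, the endo meta path, the exo ortho path and the endo ortho path does not hold: in rising order of the barrier in electronic energy above the separated molecules at ωB97M-V/def2-TZVP//B3LYP-D3(BJ)/def2-SVP in the gas phase: the exo meta path, 29.6 kcal/mol; the exo ortho path, 32.8 kcal/mol; the endo ortho path, 35.8 kcal/mol, and the endo meta path, 36.2 kcal/mol, about the same.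

For the two exo paths, the exo meta path is favoured over the exo ortho path, of the paths computed. In the calculation, the barrier in electronic energy above the separated molecules at ωB97M-V/def2-TZVP//B3LYP-D3(BJ)/def2-SVP in the gas phase of the exo meta path lies 3.2 kcal/mol below that of the exo ortho path. Between the two meta paths, the barrier in electronic energy above the separated molecules at ωB97M-V/def2-TZVP//B3LYP-D3(BJ)/def2-SVP in the gas phase of the exo meta path lies 6.6 kcal/mol below that of the endo meta path. Set beside the endo ortho path, the barrier in electronic energy above the separated molecules at ωB97M-V/def2-TZVP//B3LYP-D3(BJ)/def2-SVP in the gas phase of the exo meta path lies 6.2 kcal/mol below that of the endo ortho path.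

What sets these transition states apart? Each holds a ring of six reacting atoms. The bond orders are of Wiberg's kind, in the IAO basis, at B3LYP-D3(BJ)/def2-SVP. The next question is how far each forming bond has come on the four paths, taken in turn.

C5-C6 has made 37% of its change in bond order at the transition state of the endo meta path, and C3-N7 has made 43% of its change in bond order. The same saddle point has a synchronicity of 0.93 at the transition state of the endo meta path, and the transition state of the endo meta path is central. The two forming bonds have made 40% of their change in bond order on average at the transition state of the endo meta path.

Next stands the exo form of the same pairing. C5-C6 has made 24% of its change in bond order at the transition state of the exo meta path, and C3-N7 has made 54% of its change in bond order. At the transition state of the exo meta path, C3-N7 is further along than C5-C6, and the transition state of the exo meta path is early. This saddle point has a synchronicity of 0.61 at the transition state of the exo meta path, and the two forming bonds have made 39% of their change in bond order on average at the transition state of the exo meta path.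

The ortho pairing brings a different pair of bonds into play. C3-C6 has made 19% of its change in bond order at the transition state of the exo ortho path, and C5-N7 has made 58% of its change in bond order. C5-N7 is further along than C3-C6 at the transition state of the exo ortho path, and the transition state of the exo ortho path is early. This saddle point has a synchronicity of 0.50 at the transition state of the exo ortho path, and the two forming bonds have made 39% of their change in bond order on average at the transition state of the exo ortho path.

One structure remains, the endo form of the ortho pairing. C3-C6 has made 36% of its change in bond order at the transition state of the endo ortho path, and C5-N7 has made 47% of its change in bond order. Its saddle point has a synchronicity of 0.88 at the transition state of the endo ortho path, and the transition state of the endo ortho path is central. The two forming bonds have made 41% of their change in bond order on average at the transition state of the endo ortho path.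

Now the products of the four paths. In rising order of the reaction energy in electronic energy between the separate, relaxed molecules of the two sides at ωB97M-V/def2-TZVP//B3LYP-D3(BJ)/def2-SVP in the gas phase: the endo ortho path, -32.1 kcal/mol, and the exo meta path, -31.9 kcal/mol, and the exo ortho path, -31.9 kcal/mol, and the endo meta path, -31.8 kcal/mol, about the same.

For the level of the geometries, the calculation also has a barrier on the exo meta path of 23.6 kcal/mol in electronic energy above the separated molecules at B3LYP-D3(BJ)/def2-SVP in the gas phase. Beside it stands a barrier on the exo ortho path of 26.0 kcal/mol in electronic energy above the separated molecules at B3LYP-D3(BJ)/def2-SVP in the gas phase.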